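`C[C:5](C[CH:1]([C:3](C)=O)[NH2:9])=[O:2]`

Two bonds have to be made and two have to be broken in this step. C3-C5 forms and O2-H9 forms, while C1-C3 breaks and N9-H9 breaks. The starting material is `C[C:5](C[CH:1]([C:3](C)=O)[NH2:9])=[O:2]`, in which C1 carries both the amino group of N9 and the acetyl carbon C3, and a methylene group links C1 to the ketone carbon C5. In the product, `[H]/[N:9]=[CH:1]/C[C:5](C)([OH:2])[C:3](C)=O`, the acetyl group stands on C5, O2 bears the former H9 as a hydroxyl group, and C1 is left as the carbon of an imine. Along with these four changes, C1-N9 rises to a double bond and C5-O2 drops to a single bond. The acetyl group thus passes from C1 to C5, and the hydrogen H9 passes from N9 to O2, within one and the same step.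

At the saddle point the reacting atoms form a ring of six atoms. The saddle point and the minima on both sides of it were optimised at B3LYP-D3(BJ)/def2-SVP in the gas phase; every other level discussed below is a single point on those geometries.

What this case can show is limited to one matter. How high is the barrier of such a double transfer, and how far does the number depend on the level at which it is evaluated? What does the dispersion term contribute at the geometry's own level? As a convention for what comes next, energies are given in electronic energy at B3LYP-D3(BJ)/def2-SVP in the gas phase, unless something else is named, and a barrier is counted from the minimum at the reactant end of the path.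

The dispersion term is taken up at the start. In the calculation, at B3LYP-D3(BJ)/def2-SVP, in electronic energy, the D3(BJ) dispersion term lowers the barrier, counted from the minimum at the reactant end of the path, by 1.8 kcal/mol. The next question is what the two levels with the triple-zeta basis set do to the number. For one of them, set against B3LYP-D3(BJ)/def2-SVP, M06-2X/def2-TZVP//B3LYP-D3(BJ)/def2-SVP raises the barrier, counted from the minimum at the reactant end of the path, by 6.6 kcal/mol, both in electronic energy in the gas phase. For the other, set against B3LYP-D3(BJ)/def2-SVP, ωB97M-V/def2-TZVP//B3LYP-D3(BJ)/def2-SVP raises the barrier, counted from the minimum at the reactant end of the path, by 7.0 kcal/mol, both in electronic energy in the gas phase. These shifts belong to this one saddle point, and nothing is claimed here about which of the levels is to be trusted.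

With the shifts stated, the barriers themselves can be set side by side: the barrier in electronic energy above the minimum at the reactant end of the path in the gas phase, always with the saddle point and the minima on both sides as optimised at B3LYP-D3(BJ)/def2-SVP, comes to 57.3 kcal/mol at B3LYP-D3(BJ)/def2-SVP, 59.1 kcal/mol at B3LYP/def2-SVP, 63.9 kcal/mol at M06-2X/def2-TZVP and 64.3 kcal/mol at ωB97M-V/def2-TZVP.

The remaining question is where the product minimum lies relative to the reactant minimum. The geometry's own level yields a reaction energy of 6.7 kcal/mol in electronic energy between the minima at the two ends of the path at B3LYP-D3(BJ)/def2-SVP in the gas phase. With the dispersion term left out, the result is a reaction energy of 7.6 kcal/mol in electronic energy between the minima at the two ends of the path at B3LYP/def2-SVP//B3LYP-D3(BJ)/def2-SVP in the gas phase. The single point that comes next in the order of levels has a reaction energy of 5.9 kcal/mol in electronic energy between the minima at the two ends of the path at M06-2X/def2-TZVP//B3LYP-D3(BJ)/def2-SVP in the gas phase. The series closes with a reaction energy of 6.6 kcal/mol in electronic energy between the minima at the two ends of the path at ωB97M-V/def2-TZVP//B3LYP-D3(BJ)/def2-SVP in the gas phase.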